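`COC(=O)C[CH2:4][C:9](=O)[CH:5]=[N+:6]=[N-:1]`

The bonds at issue are C4-C5, C4-C9 and C5-N6, and all three stand in the reaction as drawn: `COC(=O)C[CH2:4][C:9](=O)[CH:5]=[N+:6]=[N-:1]>>COC(=O)C[CH2:4][CH:5]=[C:9]=O.[N:6]#[N:1]`.

As drawn, from left to right, this step is a Wolff rearrangement.

On the left stands one molecule, `COC(=O)C[CH2:4][C:9](=O)[CH:5]=[N+:6]=[N-:1]`: a methyl ester whose chain of two methylene groups ends at the ketone carbon C9, and C9 carries the diazo carbon C5. On the right stand two molecules, the ketene `COC(=O)C[CH2:4][CH:5]=[C:9]=O` and dinitrogen `[N:6]#[N:1]`. C4-C5 is the new bond of the product side, while C4-C9 and C5-N6 are gone. C4, a methylene carbon, passes from C9 to C5. In the reactant, C5 carries one hydrogen, C9 and N6; in the ketene it carries that hydrogen, C9 and C4. C9-C5 rises to a double bond, and C9 then has two neighbours, C5 and its oxygen, with a double bond to each. N6-N1 is drawn double in the diazo group, with a formal positive charge on N6 and a formal negative charge on N1. In dinitrogen the same two atoms share a triple bond, and neither has a formal charge.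

Both levels are run on one set of geometries, from B3LYP-D3(BJ)/def2-SVP; reaction energies are differences between the separate, relaxed molecules of the two sides; all energies are electronic energies in the gas phase. From B3LYP/def2-SVP to B3LYP-D3(BJ)/def2-SVP this step's reaction energy goes from -23.7 kcal/mol to -20.7 kcal/mol: the reaction energy shifts by +3.0 kcal/mol. In this class, with 110 steps counted, the same change of level shifts the reaction energy by +3.0 kcal/mol in the median, by +2.1 kcal/mol to +3.8 kcal/mol in eight of ten; among those counted, this step lies inside that span. With a further step of this class in hand, the class's rule gives its reaction energy at B3LYP-D3(BJ)/def2-SVP as the one at B3LYP/def2-SVP plus 3.0 kcal/mol; the margin is 0.9 kcal/mol, that span's farthest reach from its median; that margin is on the change of level alone. Worked on this step, -23.7 kcal/mol plus 3.0 kcal/mol makes -20.7 kcal/mol: the value at B3LYP-D3(BJ)/def2-SVP, to the tenth. With the geometries unchanged, a better level, ωB97M-V/def2-TZVP, gives this step a reaction energy of -31.6 kcal/mol.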